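How high is the barrier for this step of the coupling? Here is the step, from start to end: `[Pd+:2](<-[OH:6][B-:4]1([c:5]2ccc(F)cc2)OCCO1)([c:1]1cccc2c1C=C(S2(=O)=O)C(=O)Nc1ccc(C)cc1)<-[P:3](C(C)(C)C)(C(C)(C)C)C(C)(C)C>>[Pd:2]([c:5]1ccc(cc1)F)(<-[OH:6][B:4]1OCCO1)([c:1]1c2C=C(S(c2ccc1)(=O)=O)C(Nc1ccc(C)cc1)=O)<-[P:3](C(C)(C)C)(C(C)(C)C)C(C)(C)C`. The step is a transmetalation from boron to palladium. At the start, Pd2 carries a positive charge and holds three groups: P3, O6 and C1, an aryl carbon on a benzene ring fused to a cyclic sulfone that bears a tolyl amide. P3 belongs to tri-tert-butylphosphine. Both geometries and energies come from the neural network potential OrbMol v2. On the other side of O6, B4 carries the negative charge, and it sits in a five-membered ring with two oxygens and an ethylene bridge. At the start C5 is bound to B4 and already reaches the fourth site on Pd2. C5 leaves B4 for Pd2.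

The forecaster, who saw only the drawing, reasoned that the ring through Pd2, O6, B4 and C5 already existed and that little reorganisation was needed. The carbon-boron bond of the electron-rich boronate looked long and weak to the forecaster, and the cationic metal seemed to pull hard on it. Against that, the forecaster weighed the para fluorine, which trimmed the nucleophilicity of C5, the strongly donating phosphine opposite C5, and the tert-butyl groups pressing on two neighbouring aryl rings, and settled on a modest barrier rather than a vanishing one. The forecaster judged the step clearly downhill, as the charge separation collapsed, boron turned neutral and trigonal, and its oxygens regained their donation. The gain seemed limited, though, by the weak dative link left from O6 and by the phosphine weakening the new bond. For a downhill step, the forecaster placed the saddle somewhat early, with the palladium-carbon distance already near bonding and the carbon-boron bond well stretched.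

Now the calculation. Gas-phase electronic energy is meant, measured from the starting minimum. The step carries an 8.2 kcal/mol barrier. One starting conformer stands behind the barrier. On the barrier the forecaster offered 9.0 kcal/mol, which is 0.8 kcal/mol too high. The end lies 5.0 kcal/mol below the start, and the end faces a barrier of 13.2 kcal/mol for the way back. For end minus start the guess was -14.0 kcal/mol, 9.0 kcal/mol too low.

Turning to the structures, Pd2-C5 goes from 2.34 Å at the outset to 2.14 Å at the top and to 2.03 Å at the finish. On the forming bond at the saddle point the forecaster gave 2.20 Å, which is 0.06 Å too long. At the outset C5-B4 is 1.64 Å, at the top 1.98 Å. The guess for the breaking bond at the transition state, 1.90 Å, came out 0.08 Å too short. At the top C5 stands opposite P3, and O6 opposite C1. The angle P3-Pd2-C5 is 176° at the top and 178° at the finish. B4-O6 goes from 1.55 Å at the outset to 1.46 Å at the top and to 1.39 Å at the finish. The angle C5-Pd2-O6 runs from 68° through 77° at the top to 83°. The potential approximates ωB97M-V in def2-TZVPD. Pd2-P3 moves from 2.35 Å through 2.40 Å at the top to 2.48 Å. No further arrangement of the groups round palladium was computed.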